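Let us begin with what the forecaster has in front of it, and what it lacks. It has the two drawn structures, `C=[CH:2]/[CH:1]=[CH:3]\N[N:8]=[CH2:7]` going to `C=[C:2]=[CH:1][CH:3]1N[N:8]1[CH3:7]`, the list of bonds that change, and the method; it has no number from the calculation.

We read the drawing ourselves. C2 carries H2 and sits next to the terminal methylene group. At the other end of the chain, C7 is the methylene carbon doubly bonded to N8. In the product the former H2 is on C7, which becomes a methyl group on N8. A ring of three atoms has appeared, made of C3 and the two nitrogens. C2-H2 breaks, C7-H2 forms and N8-C3 forms. C2-C1 rises to a double bond, C3-C1 drops to a single bond, and C7-N8 drops to a single bond. The reacting atoms H2, C2, C1, C3, N8 and C7 make a loop of six.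

Now the forecast. The forecaster reasoned that a vinylic bond to hydrogen is strong and that its breaking should be costly. It reasoned that H2 would have to reach a carbon at the other end of a chain whose shape is partly fixed by the two double bonds. It expected the small ring with two nitrogens and the cumulated double bonds to make the product costly, and it expected the loss of conjugation along the chain to add to the climb. From an uphill step the forecaster inferred that the saddle point should look like the product. For the hydrogen it pictured a position roughly midway, leaning toward C7. The ring bond was expected to be well along but still stretched.

We turn to the geometry of the saddle point, starting with the migrating hydrogen. The calculation gives a C7-H2 distance of 1.31 Å at the transition state, and the forecast of 1.40 Å for C7-H2 came out 0.09 Å too long, which counts as a hit. On the side that H2 leaves, the calculation gives a C2-H2 distance of 1.42 Å. For the ring closure it gives an N8-C3 distance of 1.82 Å, and the forecast of 1.90 Å for N8-C3 came out 0.08 Å too long, which counts as a hit.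

Next we ask how far the bonds have come. A word on terms: by bond order is meant the Wiberg bond order in the IAO basis, by charge the IAO charge, at B3LYP-D3(BJ)/def2-SVP. For the hydrogen transfer, C2-H2 stands at 58% of its change in bond order at the transition state, and C7-H2 stands at 56% of its change in bond order. For the ring bond, N8-C3 stands at 51% of its change in bond order. Over all of them, the three forming and breaking bonds have made 55% of their change in bond order on average. On the position of the saddle point: the blind forecast that the transition state would be late does not hold: this is a central transition state.

The motion at the top is the next question. The calculation gives a single imaginary frequency of 1128i cm-1. Within that mode, of the stretching of the three forming and breaking bonds in the imaginary mode, C2-H2 makes up 53%, and of the stretching of the three forming and breaking bonds in the imaginary mode, C7-H2 makes up 45%.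

That leaves the height. The convention comes before any energy: energies are given in electronic energy at M06-2X/def2-TZVP//B3LYP-D3(BJ)/def2-SVP in the gas phase, unless something else is named, and a barrier is counted from the minimum at the reactant end of the path. For the two ends of the path the calculation gives a reaction energy in electronic energy between the minima at the two ends of the path at M06-2X/def2-TZVP//B3LYP-D3(BJ)/def2-SVP in the gas phase that comes to 24.7 kcal/mol. For the climb it gives a barrier of 60.1 kcal/mol in electronic energy above the minimum at the reactant end of the path at M06-2X/def2-TZVP//B3LYP-D3(BJ)/def2-SVP in the gas phase. On the barrier: the blind forecast of 48.0 kcal/mol for the barrier in electronic energy above the minimum at the reactant end of the path at M06-2X/def2-TZVP//B3LYP-D3(BJ)/def2-SVP in the gas phase came out 12.1 kcal/mol too low.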